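Two bonds have to break and two have to rise to double bonds in `C[C@@:2]1(c2ccoc2)[CH2:8][C:7](=O)[O:4]1>>C[C:2](c1ccoc1)=[O:4].O=[C:7]=[CH2:8]`: C8-C2 and O4-C7 break, and C8-C7 and C2-O4 each rise to a double bond. No new bond joins atoms that are apart in the reactant. The reactant `C[C@@:2]1(c2ccoc2)[CH2:8][C:7](=O)[O:4]1` is a lactone with a four-membered ring. Going round that ring, the atoms are C2, C8, C7 and O4. C2 is a quaternary carbon: it bears a methyl group and a furan ring, and its other two bonds run to C8 and O4. C8 is a methylene group between C2 and C7. C7 is the carbonyl carbon of the lactone, and O4 links it to C2. The two bonds that break stand opposite each other in the ring, so the ring splits into two pairs of atoms: C2 with O4, and C7 with C8. Each of the four ring atoms loses one neighbour and gains a second bond to the neighbour it keeps. The pair C2 and O4 becomes the carbonyl group of the methyl ketone `C[C:2](=[O:4])c1ccoc1`. The pair C7 and C8 becomes the ketene `[CH2:8]=[C:7]=O`, in which C7 stands between its own oxygen and a methylene end. One molecule thus gives two. The furan ring and the methyl group are carried along unchanged as drawn, and both stay on C2.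

No structure was relaxed in a solvent: each number there rests on single points at the gas-phase geometries and is set against the gas phase; energies are electronic, at B3LYP-D3(BJ)/def2-SVP, the barrier counted from the minimum at the reactant end of the path; 0.5 kcal/mol or less counts as about the same. The saddle point lies on the path from the lactone to the ketone and the ketene. The calculation gives this step a barrier of 45.7 kcal/mol in the gas phase. Acetonitrile lowers the barrier by 0.5 kcal/mol in the conductor-like model and leaves it unchanged to the tenth of a kcal/mol in SMD: both count as about the same as in the gas phase. The ketone on the product side carries the furan ring on its carbonyl carbon C2. Toluene lowers the barrier by 0.2 kcal/mol in the conductor-like model and raises it by 0.4 kcal/mol in SMD: both count as about the same as in the gas phase. The oxygen that C7 bears outside the ring stays on C7 and becomes the oxygen of the ketene. In the conductor-like model the barrier comes out about the same in acetonitrile and in toluene: 0.3 kcal/mol apart. O4 becomes the carbonyl oxygen of the ketone. The charges are IAO charges. The labelled atoms are C2, C8, C7 and O4, the atoms of the lactone ring as drawn; at them C8-C2 and O4-C7 break, and C8-C7 and C2-O4 each rise to a double bond. At the transition state the labelled atoms bear 0.15 e more charge, signs aside, than at the reactant end of the path. Take 100 steps computed alike whose labelled atoms bear over 0.10 e more charge, signs aside, at the transition state: acetonitrile in the conductor-like model lowers the barrier in 64 of them, leaves it about the same in 20 and raises it in 16; this step is among the 20 with about the same barrier; in SMD acetonitrile leaves this step's barrier about the same.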